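What does the step `CC(C)(C)C[NH2:6].C=[CH:5][CH:7]=O>>CC(C)(C)C[NH:6][CH:7]=O.C=[CH2:5]` cost, and what does its transition state look like?

The forecaster pictured a concerted four-center exchange on seeing the structures. Partner A is `CC(C)(C)C[NH2:6]`, which bears H6 and N6, and partner B is `C=[CH:5][CH:7]=O`, which bears C5 and C7. In partner A, N6 stands on a methylene group attached to a tert-butyl group. In partner B, C7 carries the carbonyl oxygen and is joined to C5, the inner carbon of a vinyl group. Two bonds form, N6-C7 and H6-C5, and two break, N6-H6 and C7-C5. The carbonyl group ends up on N6, and C5 leaves in `C=C`.

In that exchange N6 should attack C7 while H6 should migrate to C5. The forecaster reasoned that H6 would have to bridge N6 and C5 at an acute angle. The forecaster reasoned that the lone pair of N6 would have to reach C7 roughly perpendicular to the plane of partner B. It reasoned that C5 would be only a weakly basic receiver of H6. The forecaster argued that conjugation of the vinyl group with the carbonyl group would make C7-C5 slightly stronger than an ordinary single bond. It expected this to work against the step. The forecaster expected a barrier in the range typical of uncatalyzed four-center hydrogen transfers. The forecaster judged the step close to thermoneutral, and it concluded that no strong driving force would pull the transition state early. It expected a central transition state. It expected C7-C5 to be stretched well beyond its normal length but not yet gone, and it expected N6-C7 to be largely formed already.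

The height of the climb is the next part of the answer, and unless something else is named, an energy here is an electronic energy at M06-2X/def2-TZVP on geometries from B3LYP-D3(BJ)/def2-SVP in the gas phase, and a barrier is counted from the separated molecules. For this step, on the geometries optimised at B3LYP-D3(BJ)/def2-SVP, the saddle point's and those of the minima on both sides, the barrier in electronic energy above the separated molecules in the gas phase comes to 56.1 kcal/mol at B3LYP-D3(BJ)/def2-SVP, 62.9 kcal/mol at ωB97M-V/def2-TZVP and 62.2 kcal/mol at M06-2X/def2-TZVP. The blind forecast of 62.0 kcal/mol for the barrier in electronic energy above the separated molecules at M06-2X/def2-TZVP//B3LYP-D3(BJ)/def2-SVP in the gas phase came out 0.2 kcal/mol too low, which counts as a hit.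

Now the geometry of the new bond to nitrogen. The path ends with N6-C7 at 1.36 Å at the product end of the path, and the optimised transition state has N6-C7 at 1.60 Å at the transition state. The forecast of 1.65 Å for N6-C7 came out 0.05 Å too long, which counts as a hit.

Turning to the bond that is severed, the path opens with C7-C5 at 1.49 Å at the reactant end of the path and passes through C7-C5 at 2.07 Å at the transition state. The forecast of 2.05 Å for C7-C5 came out 0.02 Å too short, which counts as a hit.

For the migrating hydrogen, the path opens with N6-H6 at 1.02 Å at the reactant end of the path and passes through N6-H6 at 1.23 Å at the transition state. On the receiving side the transition state has H6-C5 at 1.46 Å, and the path closes with H6-C5 at 1.09 Å at the product end of the path.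

The orbitals of the separate partners come in next: the calculation places the HOMO of partner A at -6.3 eV at B3LYP-D3(BJ)/def2-SVP and the LUMO of partner B at -2.1 eV at B3LYP-D3(BJ)/def2-SVP. The gap from the HOMO of partner A to the LUMO of partner B at B3LYP-D3(BJ)/def2-SVP, 4.3 eV, is smaller than the gap from the HOMO of partner B to the LUMO of partner A at B3LYP-D3(BJ)/def2-SVP, 8.4 eV.

For the electrons on the reacting atoms, by bond order is meant the Wiberg bond order in the IAO basis, by charge the IAO charge, at B3LYP-D3(BJ)/def2-SVP. Between the two molecules, partner A has given up 0.34 e of charge at the transition state, and partner B has taken up 0.34 e of charge at the transition state. N6 carries a charge of -0.53 e on N6 at the reactant end of the path and a charge of -0.34 e on N6 at the transition state. C5 carries a charge of -0.18 e on C5 at the reactant end of the path and a charge of -0.39 e on C5 at the transition state.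

Among the bonds that form, the bond order of N6-C7 at the transition state, 0.76, is larger than that of H6-C5, 0.32. Among those that break, the bond order of N6-H6 at the transition state, 0.48, is larger than that of C7-C5, 0.39. Counted as progress, N6-C7 has made 59% of its change in bond order at the transition state, and H6-C5 has made 34% of its change in bond order. Likewise, N6-H6 has made 48% of its change in bond order, and C7-C5 has made 62% of its change in bond order. On average the four forming and breaking bonds stand at 51% of their change in bond order. As for the place of this structure along the path, the blind forecast that the transition state would be central holds: this is a central transition state.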